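`C[N+:2](C)([C@H:3](C=O)[CH3:7])[O-:4]`

On C3 of the reactant `[CH3:7][C@@H:3](C=O)[N+:2](C)(C)[O-:4]` sit an aldehyde group and the formally positive nitrogen N2, which carries the formally negative oxygen O4; the methyl carbon C7, next to C3, bears the hydrogen H7. The reaction as drawn is `C[N+:2](C)([C@H:3](C=O)[CH3:7])[O-:4]>>O=C[CH:3]=[CH2:7].C[N:2](C)[OH:4]`. The step drawn here, read from left to right, is a Cope elimination. The left side holds one molecule, an amine oxide with two methyl groups on N2 and a stereocentre at C3. The right side holds two molecules: `[CH2:7]=[CH:3]C=O`, an aldehyde with C3 and C7 as its alkene carbons, and `C[N:2](C)[OH:4]`, a neutral dimethylhydroxylamine that carries the former H7 on O4. Both formal charges are gone on the product side, and C3 is a stereocentre on the left side alone. The new bond, H7-O4, joins the hydrogen taken from C7 to the oxygen on N2. H7-C7 breaks. C3-N2 breaks. C7-C3 rises to a double bond. A reaction energy here is the product side's energy less the reactant side's, taken between the separate, relaxed molecules of the two sides; the class is one in which one molecule becomes two; energies, geometries and harmonic frequencies alike come from B3LYP-D3(BJ)/def2-SVP, gas phase. The electronic reaction energy of this step, 3.5 kcal/mol, becomes 0.2 kcal/mol with zero-point energy: the correction amounts to -3.3 kcal/mol. Zero-point energy is what vibrations hold even at absolute zero; where one molecule splits, some of its vibrations turn into translation and rotation of the two parts, which takes from the product side's zero-point energy. Class aside, over 8,144 computed steps in which one molecule becomes two, none larger than 24 non-hydrogen atoms, around a median of -3.8 kcal/mol, four in five of the corrections lie from -5.0 kcal/mol to -2.4 kcal/mol; a step of an unknown class can go by this: take 3.8 kcal/mol off its electronic reaction energy, give or take 1.4 kcal/mol. In this one class 66 steps are counted: median correction -4.0 kcal/mol, four fifths of them between -4.3 kcal/mol and -3.6 kcal/mol; this step lies over that range. For a further step of the class: take 4.0 kcal/mol off its electronic reaction energy to obtain the one with zero-point energy; margin 0.4 kcal/mol, as far as that range reaches from the median; both margins are on the correction between the two kinds of energy, neither on the level's own error. Worked on this step, the rule by the count of molecules gives -0.3 kcal/mol; computed: 0.2 kcal/mol; 0.5 kcal/mol apart, inside the count's margin of 1.4 kcal/mol. The class's rule on this step: 3.5 kcal/mol less 4.0 kcal/mol gives -0.5 kcal/mol, 0.7 kcal/mol from the computed 0.2 kcal/mol, outside the class's margin of 0.4 kcal/mol; the nearer estimate is the coarser one.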